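`CC(=O)[C:9]#[N+:1][N-:3]C.COB(OC)[C:6]#[CH:5]`

Student: Which bonds have to be made and broken at C9, C5, N3 and C6 in `CC(=O)[C:9]#[N+:1][N-:3]C.COB(OC)[C:6]#[CH:5]>>COB(OC)[c:6]1[n:3](C)[n:1][c:9](C(C)=O)[cH:5]1`?

Tutor: Two bonds have to be made, C9-C5 and N3-C6, and the drawing shows none that breaks outright. The step drawn here, read from left to right, is a 1,3-dipolar cycloaddition of a nitrile imine to an alkyne. One molecule, `C[N-:3][N+:1]#[C:9]C(C)=O`, is a chain of C9, N1 and N3. C9 carries an acetyl group and is triple-bonded to N1, which bears a positive formal charge; N3 bears the negative formal charge and a methyl group. The other molecule, `[CH:5]#[C:6]B(OC)OC`, is a terminal alkyne. Its C5 carries a hydrogen, and its C6 carries a boron atom with two methoxy groups, a dimethyl boronate group. On the product side there is one molecule, `COB(OC)[c:6]1[cH:5][c:9](C(C)=O)[n:1][n:3]1C`, a pyrazole with no formal charges: a five-membered ring of N3, N1, C9, C5 and C6. In that ring the boron-bearing C6 lies next to the methyl-bearing N3, and the acetyl-bearing C9 lies next to C5, the ring's hydrogen-bearing carbon. C9-N1 and C5-C6, each drawn triple on the reactant side, are ring bonds on the product side, no longer triple.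

Reaction energies are differences between the separate, relaxed molecules of the two sides; the energies are electronic, in the gas phase; one set of geometries, optimised at B3LYP-D3(BJ)/def2-SVP, serves both levels. This step's reaction energy is -104.4 kcal/mol at B3LYP/def2-SVP and -112.4 kcal/mol at B3LYP-D3(BJ)/def2-SVP; that is a shift of -8.0 kcal/mol. Among the 384 steps counted for this class, the median shift is -7.7 kcal/mol, with eight of ten between -9.7 kcal/mol and -5.3 kcal/mol; among those counted, this step lies inside that span. With a further step of this class in hand, its reaction energy at B3LYP/def2-SVP less 7.7 kcal/mol stands for the one at B3LYP-D3(BJ)/def2-SVP, allowing 2.4 kcal/mol, that span's farthest reach from its median; the margin is on the shift between the two levels alone, not on how accurate either level is. On this step: -104.4 kcal/mol less 7.7 kcal/mol gives -112.1 kcal/mol, where B3LYP-D3(BJ)/def2-SVP gives -112.4 kcal/mol, a gap of 0.3 kcal/mol, inside the margin.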